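Question: for the step `N#Cc1ccc([C:3]#[N+:2][CH-:8][C:9](C(F)(F)F)=[O:6])cc1>>N#Cc1ccc(-[c:3]2[n:2][cH:8][c:9](C(F)(F)F)[o:6]2)cc1`, how high is the barrier, and how does that number move with the kind of energy and the level of theory?

C3-O6 is the bond to make, and the drawing has none to break. C3 carries the benzene ring with its cyano group and is triply bonded to N2. N2 bears the formal positive charge and is joined to C8, which bears the formal negative charge. C8 is joined to C9, and C9 holds the trifluoromethyl group and the carbonyl oxygen O6. On closure, C9-O6 drops to a single bond and C8-C9 gains double-bond character, while C3-N2 is drawn triple on the left and as a ring bond on the right. The product is drawn with a five-membered ring. The step drawn here, read from left to right, is a ring closure of a C-acyl nitrile ylide to an oxazole.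

How high does the saddle point stand above the reactant? What becomes of that figure when the kind of energy changes, and what do other levels of theory give on the same geometries?

Here the level is ωB97M-V/def2-TZVP//B3LYP-D3(BJ)/def2-SVP in the gas phase, energies are told in electronic energy and a barrier is measured from the reactant at its lowest located minimum, save where something else is named. The ring closure faces a barrier of 0.6 kcal/mol at ωB97M-V/def2-TZVP//B3LYP-D3(BJ)/def2-SVP in the gas phase, in electronic energy, above the reactant at its lowest located minimum.

The first correction is zero-point energy, which brings a barrier of 0.5 kcal/mol at ωB97M-V/def2-TZVP//B3LYP-D3(BJ)/def2-SVP in the gas phase, in electronic energy with zero-point energy, above the reactant at its lowest located minimum. Beside that stands the comparison on the geometry's own level: the barrier, counted from the reactant at its lowest located minimum, moves by 0.1 kcal/mol when electronic energy with zero-point energy takes the place of electronic energy at B3LYP-D3(BJ)/def2-SVP in the gas phase: the two values count as about the same.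

The enthalpy of activation is the enthalpy difference between the saddle point and the reactant, with zero-point and thermal energy included. For this step the calculation arrives at a barrier of -0.1 kcal/mol at ωB97M-V/def2-TZVP//B3LYP-D3(BJ)/def2-SVP in the gas phase, in enthalpy, above the reactant at its lowest located minimum. In the matching comparison, the barrier, counted from the reactant at its lowest located minimum, moves by 0.7 kcal/mol when enthalpy takes the place of electronic energy at B3LYP-D3(BJ)/def2-SVP in the gas phase: the two values count as about the same.

Free energy comes next, as a barrier of 1.9 kcal/mol at ωB97M-V/def2-TZVP//B3LYP-D3(BJ)/def2-SVP in the gas phase, in free energy (harmonic, 1 atm), above the reactant at its lowest located minimum. Here the barrier, counted from the reactant at its lowest located minimum, rises by 1.3 kcal/mol when free energy (harmonic, 1 atm) takes the place of electronic energy at B3LYP-D3(BJ)/def2-SVP in the gas phase.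

The treatment of the low modes is a further choice, and it leads to a barrier of 1.4 kcal/mol at ωB97M-V/def2-TZVP//B3LYP-D3(BJ)/def2-SVP in the gas phase, in free energy (low modes after Grimme, 1 atm), above the reactant at its lowest located minimum. With this treatment, the barrier, counted from the reactant at its lowest located minimum, moves by 0.8 kcal/mol when free energy (low modes after Grimme, 1 atm) takes the place of electronic energy at B3LYP-D3(BJ)/def2-SVP in the gas phase: the two values count as about the same.

The standard state is the last choice of this kind. Turning to the other standard state gives a barrier of 1.9 kcal/mol at ωB97M-V/def2-TZVP//B3LYP-D3(BJ)/def2-SVP in the gas phase, in free energy (harmonic, 1 M), above the reactant at its lowest located minimum and a barrier of 1.4 kcal/mol at ωB97M-V/def2-TZVP//B3LYP-D3(BJ)/def2-SVP in the gas phase, in free energy (low modes after Grimme, 1 M), above the reactant at its lowest located minimum.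

What remains is the level of theory. With the saddle point and the minima on both sides kept as optimised at B3LYP-D3(BJ)/def2-SVP, the barrier in electronic energy above the reactant at its lowest located minimum in the gas phase comes to 1.3 kcal/mol at B3LYP-D3(BJ)/def2-SVP, 1.6 kcal/mol at M06-2X/6-31G(d), 2.5 kcal/mol at M06-2X/def2-TZVP, 1.4 kcal/mol at PBE0-D3(BJ)/def2-SVP and 0.6 kcal/mol at ωB97M-V/def2-TZVP.

Each of the other levels can then be set against the level of the geometry. For the first pair, with B3LYP-D3(BJ)/def2-SVP as the reference, M06-2X/6-31G(d)//B3LYP-D3(BJ)/def2-SVP moves the barrier, counted from the reactant at its lowest located minimum, by no more than 0.3 kcal/mol, in electronic energy in the gas phase: the two values count as about the same. Next, with B3LYP-D3(BJ)/def2-SVP as the reference, PBE0-D3(BJ)/def2-SVP//B3LYP-D3(BJ)/def2-SVP moves the barrier, counted from the reactant at its lowest located minimum, by no more than 0.1 kcal/mol, in electronic energy in the gas phase: the two values count as about the same. Then, with B3LYP-D3(BJ)/def2-SVP as the reference, M06-2X/def2-TZVP//B3LYP-D3(BJ)/def2-SVP gives a barrier, counted from the reactant at its lowest located minimum, that is 1.2 kcal/mol higher, in electronic energy in the gas phase.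

The path ends at the oxazole. The step has a reaction energy of -48.3 kcal/mol at ωB97M-V/def2-TZVP//B3LYP-D3(BJ)/def2-SVP in the gas phase, in electronic energy, between the minima at the two ends of the path. The same step shows a reaction energy of -39.4 kcal/mol at B3LYP-D3(BJ)/def2-SVP in the gas phase, in electronic energy, between the minima at the two ends of the path.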